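The carbodiimide `CN=[C:2]=[N:7]COC` carries a methyl group on one terminal nitrogen and a methoxymethyl group on the other, N7; C2 stands between the two nitrogens and bears no further substituent. Its partner is formic acid, `[O:5]=[CH:9][OH:1]`, in which C9 bears one hydrogen, the carbonyl oxygen O5 and the hydroxyl oxygen O1, and O1 carries H1. The step as drawn is `CN=[C:2]=[N:7]COC.[O:5]=[CH:9][OH:1]>>C/N=[C:2](/[NH:7]COC)[O:5][CH:9]=[O:1]`. The step drawn here, read from left to right, is an addition of a carboxylic acid to a carbodiimide over a ring of six, giving the O-acylisourea. The product side holds a single molecule, `C/N=[C:2](/[NH:7]COC)[O:5][CH:9]=[O:1]`, which contains every atom of both reactants. Two bonds are new there, N7-H1 and C2-O5, and one is gone, O1-H1, as H1 passes from O1 to N7. N7-C2 drops to a single bond, O5-C9 drops to a single bond, and C9-O1 rises to a double bond. O1 is now the carbonyl oxygen of a formyl group, and O5 links that formyl group to C2. In the product, C2 has three neighbours: N7, O5 and the nitrogen with the methyl group, to which it is double-bonded. N7 bears the former H1, C2 and the methoxymethyl group. Reaction energies are differences between the separate, relaxed molecules of the two sides; the geometries come from B3LYP-D3(BJ)/def2-SVP and stay the same at both levels; the comparison is of electronic energies in the gas phase. For this step the calculation gives a reaction energy of -21.2 kcal/mol at B3LYP-D3(BJ)/def2-SVP and of -18.1 kcal/mol at ωB97M-V/def2-TZVP, a shift of +3.1 kcal/mol. Over 71 counted steps of this class, the median shift is +2.2 kcal/mol, with eight of ten between +1.9 kcal/mol and +3.1 kcal/mol; this step is not among those counted; it lies at the upper end of that span. For a further step of this class, add 2.2 kcal/mol to its reaction energy at B3LYP-D3(BJ)/def2-SVP to estimate the one at ωB97M-V/def2-TZVP, give or take 0.9 kcal/mol, as far as that span reaches from the median; it is the shift's spread that the margin measures: how near either level comes to the true value is another matter. Applied to this step, the rule turns -21.2 kcal/mol into -19.0 kcal/mol (plus 2.2 kcal/mol), where ωB97M-V/def2-TZVP gives -18.1 kcal/mol, 0.9 kcal/mol away, inside the margin; if the 2.2 kcal/mol is left out, the gap comes to 3.1 kcal/mol.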